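Look at this step with me: `c1(ccc(Cn2c(n[c:5](c2CC(OC)=O)[Cl:7])CCCC)cc1)[N+]([O-])=O.c1cc[n-:2]n1>>C(=O)(OC)Cc1n(Cc2ccc([N+](=O)[O-])cc2)c(n[c:5]1-[n:2]1cccn1)CCCC.[Cl-:7]`. The change drawn is an attack of an anionic nucleophile on a halogen-bearing aromatic carbon.

On seeing these structures, the forecaster thought the imidazole ring would be a poor electrophile. It reasoned that the pyrrole-type nitrogen would make the ring electron-rich. Where would the charge go on attack at C5? The forecaster expected it mainly on the neighbouring ring carbon bearing the ester side chain, and it thought the adjacent pyridine-type nitrogen would help only through its inductive pull. And the ester and nitrobenzyl groups? Each should be insulated by a methylene, so the forecaster reasoned that neither could take up the charge directly. With no good charge sink, the forecaster expected no stable addition intermediate. It pictured one single act, with chloride leaving as the new bond formed.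

Now you need the height of the barrier. The pyrazolide should be a delocalised, fairly weak nucleophile. In the gas phase, the forecaster pictured the anion held tightly to the acidic methylene and benzylic hydrogens. It reasoned that giving up this binding would add to the barrier. Chloride should be a decent leaving group, and the forecaster thought its departure would offset some of that cost. The forecaster weighed these effects and guessed a figure for the barrier. The forecaster pictured C5-N2 at the saddle point as largely formed but long, and it expected C5-Cl7 to be stretched beyond its normal length.

So what comes out? Both geometries and energies were computed with the neural network potential OrbMol v2. The scale is gas-phase electronic energy, from the complex of both partners.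

How high is the climb? The calculation gives a barrier that comes to 42.1 kcal/mol. The blind forecast of 27.0 kcal/mol for the barrier turned out 15.1 kcal/mol too low. The step as a whole carries a -25.9 kcal/mol reaction energy from the first minimum to the last, where the products remain together as one complex. The start is one located arrangement of the partners, in one conformer, which need not be the lowest.

Now turn to the bonds. GFN2-xTB yielded both the charges and the Wiberg bond orders. The saddle point carries a C5-N2 bond order of 0.52 at the saddle point and a C5-Cl7 bond order of 0.83. As for the charges, the pyrazolide has given up electron density at the transition state, and the substrate has taken up electron density at the saddle point.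

What about the new bond? The optimised structures put C5-N2 at 1.41 Å at the end of the path and C5-N2 at 1.81 Å in the transition structure. The forecast of 1.80 Å for C5-N2 proved 0.01 Å too short.

And the bond to chlorine? Here you have a C5-Cl7 length of 1.73 Å at the path's start and C5-Cl7 at 1.86 Å in the transition state. The guess of 2.15 Å for C5-Cl7 was 0.29 Å too long. The potential imitates ωB97M-V/def2-TZVPD. A correction fitted to DFT on related steps lowered the energy of the saddle point by three tenths of a kcal/mol.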